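`[CH:5]#[N+:7][CH2-:9].FC[C:6]#[CH:4]`

Two bonds to make, C5-C6 and C9-C4, and as drawn none to break, in `[CH:5]#[N+:7][CH2-:9].FC[C:6]#[CH:4]>>FC[C:6]1=[CH:4][CH2:9][N:7]=[CH:5]1`. As drawn, from left to right, this step is a 1,3-dipolar cycloaddition of a nitrile ylide to an alkyne. The ylide `[CH:5]#[N+:7][CH2-:9]` is a three-atom chain: C5 carries one hydrogen and a triple bond to N7, N7 has the formal plus charge and a single bond to C9, and C9 is a methylene end with the formal minus charge. The alkyne `[CH:4]#[C:6]CF` has a terminal C4 with one hydrogen, triple-bonded to C6, and C6 carries the fluoromethyl group. Pairing of the ends: C5 joins the substituted alkyne carbon C6, and C9 joins the terminal C4. New in the product `FC[C:6]1=[CH:4][CH2:9][N:7]=[CH:5]1`: a five-membered ring through C5, C6, C4, C9 and N7, with C6-C4 now a double bond and a carbon-nitrogen double bond between N7 and C5; the formal charges are gone. Measured from the separated molecules, the two barriers share one level, B3LYP-D3(BJ)/def2-SVP, which also gave geometries and harmonic frequencies; each gas counts as ideal, 1 atm, 298.15 K; in this class two molecules meet at the saddle point. A free energy of activation holds more than the electronic barrier: the changes in zero-point energy and thermal enthalpy, and the entropy change times minus the temperature. A correction of +12.6 kcal/mol leads from this step's barrier of 3.2 kcal/mol in electronic energy to 15.8 kcal/mol in free energy. By itself the entropy term is +12.0 kcal/mol: two molecules that moved freely are one unit at the saddle point, and that motion is now vibration. 167 of this class's steps give a median correction of +12.6 kcal/mol; their middle four fifths span +11.6 kcal/mol to +13.7 kcal/mol; the step told here lies inside that range. To estimate a further step of this class, add 12.6 kcal/mol to its electronic barrier and expect to be within 1.1 kcal/mol, as for at least four in five counted steps. 3.2 kcal/mol plus 12.6 kcal/mol makes 15.8 kcal/mol; computed: 15.8 kcal/mol; the gap, 0.0 kcal/mol, lies inside the margin.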